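`CC(=O)OC[C@@:2]1([Se@:7](C)=[O:5])CCC[CH2:9]1`

Two groups share the ring carbon C2: an acetoxymethyl arm and a selenium atom, Se7, which carries a methyl group and the oxygen O5. Next to C2 in the ring stands C9, a methylene carbon, and H9 is one of its two hydrogens. The reaction as drawn is `CC(=O)OC[C@@:2]1([Se@:7](C)=[O:5])CCC[CH2:9]1>>CC(=O)OC[C:2]1=[CH:9]CCC1.C[Se:7][OH:5]`. The step drawn here, read from left to right, is a selenoxide syn elimination. The ring of the starting material is a cyclopentane, with five carbons and no other atom. C2 has no hydrogen on it, and both C2 and Se7 carry a stereo mark in the drawing. The right side holds two molecules. One is a cyclopentene, with C2 and C9 as its alkene carbons and one hydrogen on C9. The other is a small selenium compound in which Se7 is bonded to a methyl group and to O5, and O5 is bonded to the former H9. H9 passes from C9 to O5, so H9-O5 is the new bond and H9-C9 is lost. C2-Se7 breaks, and C2-C9 rises to a double bond. The selenium-oxygen link is drawn double on the left and single on the right. Neither C2 nor Se7 has a stereo mark on the product side. Reaction energies are differences between the separate, relaxed molecules of the two sides; the two levels differ in how the energy is computed, not in the structures: the geometries are those of B3LYP-D3(BJ)/def2-SVP; electronic energies in the gas phase are used throughout. The reaction energy of this step is 1.3 kcal/mol at M06-2X/def2-TZVP, 2.4 kcal/mol at ωB97M-V/def2-TZVP; the shift is +1.1 kcal/mol. Over 99 counted steps of this class, shifts run from +0.6 kcal/mol to +1.4 kcal/mol in eight cases of ten, with a median of +1.0 kcal/mol; this step is among those counted and lies inside that span. With a further step of this class in hand, add 1.0 kcal/mol to the value at M06-2X/def2-TZVP, and the result estimates that step's reaction energy at ωB97M-V/def2-TZVP, allowing 0.4 kcal/mol (how far that span reaches from its median); the margin is on the shift between the two levels alone, not on how accurate either level is. For this step the rule yields 1.3 kcal/mol plus 1.0 kcal/mol, that is 2.3 kcal/mol; the calculation at ωB97M-V/def2-TZVP has 2.4 kcal/mol, a gap of 0.1 kcal/mol, inside the margin.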